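What has to be made and broken in `C/[CH:9]=[CH:8]/[CH:6]=[CH:1]/CO.O=C1OC[CH:5]=[CH:2]1>>C[C@H:9]1[CH:8]=[CH:6][C@@H:1](CO)[C@@H:5]2COC(=O)[C@H:2]12`? Two bonds have to be made, C9-C2 and C1-C5. In the drawing, no link between two atoms is cut outright. C9-C8 drops to a single bond, C6-C1 drops to a single bond and C2-C5 drops to a single bond, while C8-C6 rises to a double bond. C9 carries the methyl group and C1 the hydroxymethyl group. C2 and C5 belong to a five-membered ring, where C2 stands next to the carbonyl carbon. In the product, a six-membered ring runs through C9, C8, C6, C1, C5 and C2, fused to the five-membered ring. The step drawn here, read from left to right, is a Diels-Alder reaction.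

What does any barrier for this step rest on? It rests on structures: the saddle point and the minima on both sides were optimised at B3LYP-D3(BJ)/def2-SVP, and every other level here is a single point on those geometries. At that saddle point the reacting atoms form a ring of six atoms, and the shape is exo. How high is the barrier at the level that found the geometry? How far does the number differ when the energy alone comes from another level? And where does the product side stand against the separated molecules? One convention comes ahead of any number. Unless the sentence names something else, read every energy as electronic energy at B3LYP-D3(BJ)/def2-SVP in the gas phase and every barrier as measured from the separated molecules.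

Start with the shifts, each counted from the level of the geometry. What does the dispersion term do on its own account? The calculation finds that at B3LYP-D3(BJ)/def2-SVP, in electronic energy, the D3(BJ) dispersion term lowers the barrier, counted from the separated molecules, by 11.9 kcal/mol. Now M06-2X/6-311+G(d,p), which brings a different basis set as well. What is its shift? As computed, in electronic energy in the gas phase, the change from B3LYP-D3(BJ)/def2-SVP to M06-2X/6-311+G(d,p)//B3LYP-D3(BJ)/def2-SVP raises the barrier, counted from the separated molecules, by 5.0 kcal/mol. Then ωB97X-D/def2-SVP, which keeps the basis set of the geometry's own level. What does its single point say? Here, in electronic energy in the gas phase, the change from B3LYP-D3(BJ)/def2-SVP to ωB97X-D/def2-SVP//B3LYP-D3(BJ)/def2-SVP raises the barrier, counted from the separated molecules, by 3.9 kcal/mol.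

Only now the barriers, in the same order of levels. Where does the step stand at the level of the geometry? The saddle point comes out with a barrier of 12.4 kcal/mol at B3LYP-D3(BJ)/def2-SVP in the gas phase, in electronic energy, above the separated molecules. And with the dispersion term taken away? That single point yields a barrier of 24.3 kcal/mol at B3LYP/def2-SVP//B3LYP-D3(BJ)/def2-SVP in the gas phase, in electronic energy, above the separated molecules. Next comes a barrier of 17.4 kcal/mol at M06-2X/6-311+G(d,p)//B3LYP-D3(BJ)/def2-SVP in the gas phase, in electronic energy, above the separated molecules. The remaining single point returns a barrier of 16.3 kcal/mol at ωB97X-D/def2-SVP//B3LYP-D3(BJ)/def2-SVP in the gas phase, in electronic energy, above the separated molecules.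

Now the other end of the step, in the same order. How does the product stand against the separated molecules? The optimised minima give a -41.8 kcal/mol reaction energy at B3LYP-D3(BJ)/def2-SVP in the gas phase, in electronic energy, between the separate, relaxed molecules of the two sides. Next comes a -29.9 kcal/mol reaction energy at B3LYP/def2-SVP//B3LYP-D3(BJ)/def2-SVP in the gas phase, in electronic energy, between the separate, relaxed molecules of the two sides. Then stands a -43.3 kcal/mol reaction energy at M06-2X/6-311+G(d,p)//B3LYP-D3(BJ)/def2-SVP in the gas phase, in electronic energy, between the separate, relaxed molecules of the two sides. The remaining single points return a -49.9 kcal/mol reaction energy at ωB97X-D/def2-SVP//B3LYP-D3(BJ)/def2-SVP in the gas phase, in electronic energy, between the separate, relaxed molecules of the two sides.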